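The drawn structures are `c1c(c2[nH]c(cc2cc1)C(=O)N1CC[CH2:3][N:8](CC1)C)OC.c1cc2c(C(=O)[N:5](C2=O)[O:2])cc1>>O(c1c2c(cc(C(N3CC[CH:3][N:8](C)CC3)=O)[nH]2)ccc1)C.c12ccccc2C([N:5](C1=O)[OH:2])=O`. The substrate carries a seven-membered ring with two nitrogens. N8 of that ring bears a methyl group, and C3 is bonded to N8 and carries H3. The other ring nitrogen bears the carbonyl group that links the ring to an indole with a methoxy group. In the phthalimide oxyl, the radical oxygen O2 is bonded to N5. On the right of the arrow, H3-O2 forms and C3-H3 breaks. In the products, O2 bears the former H3 and C3 carries the radical.

The drawing shows a hydrogen atom transfer to the phthalimide N-oxyl radical.

What would somebody expect who has only these drawings? The forecaster was shown the structures, the changing bonds, the method and the questions, but no number. The forecaster reasoned that the lone pair of N8 should stabilise the carbon radical at C3. It expected the new oxygen-hydrogen bond to be rather weak as well. The forecaster concluded that the transfer should be close to thermoneutral.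

What should the transition state gain? The forecaster reasoned that the oxyl should be strongly electrophilic and the hydrogen on C3 hydridic. It expected partial charge transfer from the amine to stabilise the transition state. The forecaster judged that the flexible ring should let the lone pair of N8 align with the breaking bond. The forecaster argued that these effects should keep the free energy barrier down.

Where should H3 stand at the transition state? The forecaster reasoned that a transfer close to thermoneutral should place H3 near the centre between C3 and O2. It expected H3-O2 to be slightly the shorter of the two lengths.

The source of the coordinates and energies is OrbMol v2 (a neural network potential). The potential mimics ωB97M-V with def2-TZVPD. Every electronic energy includes a correction from a small network trained on similar steps at the potential's target DFT level. Barriers count from the complex of both partners, as gas-phase free energy (Grimme's treatment of low modes, at 298 K and 1 atm).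

How high is the step? The computation returns a barrier that comes to 13.6 kcal/mol. The blind guess of 9.0 kcal/mol for the barrier lay 4.6 kcal/mol too low. Only one starting conformer and arrangement of the partners was followed.

What is the energy balance of the step? This step carries a 6.2 kcal/mol reaction energy from start to end of the path, with the products still together as one complex. At this level, and counted between the complexes, the transfer lies further uphill than the forecaster's guess of close to thermoneutral.

What do the bonds beside the transfer show? On the side of the substrate, the optimised structures have C3-N8 measuring 1.45 Å at the path's start, C3-N8 measuring 1.40 Å in the transition structure and C3-N8 measuring 1.38 Å at the product end. On the side of the oxyl, they have N5-O2 measuring 1.25 Å in the path's first minimum, N5-O2 measuring 1.32 Å at the transition state and N5-O2 measuring 1.36 Å at the path's end.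

And the bond that breaks? Computed values are C3-H3 measuring 1.11 Å at the reactant end of the path and C3-H3 measuring 1.27 Å in the transition state. The guess of 1.28 Å for C3-H3 lay 0.01 Å too long.

Last comes the bond that forms. Here the geometries give H3-O2 of length 0.99 Å at the end of the path and H3-O2 measuring 1.34 Å at the saddle point. The forecast of 1.23 Å for H3-O2 ended up 0.11 Å too short. The guess that H3-O2 would be shorter than C3-H3 at the transition state did not hold. Not drawn is a hydrogen bond at all three points, from a hydrogen on nitrogen that stays on its atom to a carbonyl oxygen (two bonds from N5). The thermal terms stem from the uncorrected potential.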